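`N#C[C:3]#[N+:5][O-:7].CN(Cc1ccccc1)[C:6]#[N:1]`

Two new bonds have to be made, C3-N1 and O7-C6, in `N#C[C:3]#[N+:5][O-:7].CN(Cc1ccccc1)[C:6]#[N:1]>>CN(Cc1ccccc1)[c:6]1[o:7][n:5][c:3](C#N)[n:1]1`. Nothing is drawn as broken outright, yet C3-N5 and N1-C6 both start as triple bonds and end up inside the new ring. On one partner, C3 carries the cyano group and N5 carries O7. On the other, C6 carries the nitrogen with the methyl and benzyl groups. In the product, C3, N5, O7, C6 and N1 make a ring of five atoms.

As drawn, from left to right, this step is a 1,3-dipolar cycloaddition of a nitrile oxide to a cyano group.

Before I put this on a plan, I want a figure for the climb. How high is it? Which figure do I quote once vibrations and temperature come in? How far does it move if the method changes on the same structures?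

Start with the plainest figure. What follows is electronic energy at ωB97M-V/def2-TZVP on geometries from B3LYP-D3(BJ)/def2-SVP in the gas phase, with each barrier counted from the separated molecules, wherever nothing else is named. The saddle point comes out with a 12.9 kcal/mol barrier at ωB97M-V/def2-TZVP//B3LYP-D3(BJ)/def2-SVP in the gas phase, in electronic energy, above the separated molecules.

Now the other terms go in, one at a time. Zero-point energy brings a 12.7 kcal/mol barrier at ωB97M-V/def2-TZVP//B3LYP-D3(BJ)/def2-SVP in the gas phase, in electronic energy with zero-point energy, above the separated molecules. As a shift, at B3LYP-D3(BJ)/def2-SVP in the gas phase, electronic energy with zero-point energy in place of electronic energy moves the barrier, counted from the separated molecules, by 0.2 kcal/mol: the two values count as about the same. Enthalpy brings a 12.5 kcal/mol barrier at ωB97M-V/def2-TZVP//B3LYP-D3(BJ)/def2-SVP in the gas phase, in enthalpy, above the separated molecules. Read as a shift, at B3LYP-D3(BJ)/def2-SVP in the gas phase, enthalpy in place of electronic energy moves the barrier, counted from the separated molecules, by 0.4 kcal/mol: the two values count as about the same.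

The activation term that goes into a rate is the reversible work needed to carry the starting molecules up to the saddle point at fixed temperature and pressure. Here the calculation reaches a 23.0 kcal/mol barrier at ωB97M-V/def2-TZVP//B3LYP-D3(BJ)/def2-SVP in the gas phase, in free energy (harmonic, 1 atm), above the separated molecules. As a shift, at B3LYP-D3(BJ)/def2-SVP in the gas phase, free energy (harmonic, 1 atm) in place of electronic energy raises the barrier, counted from the separated molecules, by 10.1 kcal/mol. Treating the low modes brings a 24.2 kcal/mol barrier at ωB97M-V/def2-TZVP//B3LYP-D3(BJ)/def2-SVP in the gas phase, in free energy (low modes after Grimme, 1 atm), above the separated molecules. Read as a shift, at B3LYP-D3(BJ)/def2-SVP in the gas phase, free energy (low modes after Grimme, 1 atm) in place of electronic energy raises the barrier, counted from the separated molecules, by 11.3 kcal/mol. Changing the standard state gives a 21.1 kcal/mol barrier at ωB97M-V/def2-TZVP//B3LYP-D3(BJ)/def2-SVP in the gas phase, in free energy (harmonic, 1 M), above the separated molecules and, with the low modes treated, a 22.3 kcal/mol barrier at ωB97M-V/def2-TZVP//B3LYP-D3(BJ)/def2-SVP in the gas phase, in free energy (low modes after Grimme, 1 M), above the separated molecules.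

Now keep the structures and swap the method. With the saddle point and the minima on both sides kept as optimised at B3LYP-D3(BJ)/def2-SVP, the barrier in electronic energy above the separated molecules in the gas phase comes to 9.7 kcal/mol at B3LYP-D3(BJ)/def2-SVP, 8.6 kcal/mol at B3LYP-D3(BJ)/6-31G(d), 11.8 kcal/mol at PBE0-D3(BJ)/def2-TZVP, 15.3 kcal/mol at ωB97X-D/def2-TZVP and 12.9 kcal/mol at ωB97M-V/def2-TZVP. Taken one swap at a time, from B3LYP-D3(BJ)/def2-SVP to B3LYP-D3(BJ)/6-31G(d)//B3LYP-D3(BJ)/def2-SVP the barrier, counted from the separated molecules, falls by 1.1 kcal/mol; both barriers are in electronic energy in the gas phase. Next, from B3LYP-D3(BJ)/def2-SVP to PBE0-D3(BJ)/def2-TZVP//B3LYP-D3(BJ)/def2-SVP the barrier, counted from the separated molecules, rises by 2.1 kcal/mol; both barriers are in electronic energy in the gas phase. The last swap reads like this: from B3LYP-D3(BJ)/def2-SVP to ωB97X-D/def2-TZVP//B3LYP-D3(BJ)/def2-SVP the barrier, counted from the separated molecules, rises by 5.6 kcal/mol; both barriers are in electronic energy in the gas phase.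

What remains is where the step leads. The step has a reaction energy of -55.4 kcal/mol at B3LYP-D3(BJ)/def2-SVP in the gas phase, in electronic energy, between the minima at the two ends of the path. The step also has a reaction energy of -64.6 kcal/mol at ωB97M-V/def2-TZVP//B3LYP-D3(BJ)/def2-SVP in the gas phase, in electronic energy, between the minima at the two ends of the path.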